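`C/[C:4]([CH3:3])=[C:7](\C)[N-:6][N+:1]#[C:2]c1ccc([N+](=O)[O-])cc1`

Notes to self: one saddle point, several numbers for its barrier. Start from the drawing. C2 carries the nitrophenyl ring and is triply bonded to N1, N1 sits on the negatively charged N6, and N6 is attached to C7. C7 bears a methyl group and is double-bonded to C4, and C4 bears two methyl groups, one of them the C3 methyl with H3 on it. The reaction as drawn: `C/[C:4]([CH3:3])=[C:7](\C)[N-:6][N+:1]#[C:2]c1ccc([N+](=O)[O-])cc1>>C[C:4](=[CH2:3])/[C:7](C)=[N:6]\[N:1]=[CH:2]\c1ccc([N+](=O)[O-])cc1`.

As drawn, from left to right, this step is a [1,6] shift of hydrogen from a methyl group, cis to the dipole on the far carbon of the vinyl group, to the nitrile carbon of an N-vinyl nitrile imine, giving an azine. This shift is one of two rival steps of this nitrile imine, and this calculation does not show it to beat the other, ring closure to a 4H-pyrazole.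

Reading across the arrow, H3-C3 breaks and H3-C2 forms. C3-C4 rises to a double bond, C7-N6 rises to a double bond, and C4-C7 drops to a single bond. N1-C2 is drawn triple on the left and double on the right.

How high is the saddle point? What happens to that number when the kind of energy changes, and when the count starts from a different point?

The level is ωB97M-V/def2-TZVP//B3LYP-D3(BJ)/def2-SVP in the gas phase, the energies are given in electronic energy and a barrier is counted from the reactant at its lowest located minimum, unless something else is named. On that footing the step has a 23.5 kcal/mol barrier at ωB97M-V/def2-TZVP//B3LYP-D3(BJ)/def2-SVP in the gas phase, in electronic energy, above the reactant at its lowest located minimum.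

Now through the kinds of energy, one after the other. The step then has a 20.8 kcal/mol barrier at ωB97M-V/def2-TZVP//B3LYP-D3(BJ)/def2-SVP in the gas phase, in electronic energy with zero-point energy, above the reactant at its lowest located minimum. For comparison, at B3LYP-D3(BJ)/def2-SVP in the gas phase, electronic energy with zero-point energy in place of electronic energy lowers the barrier, counted from the reactant at its lowest located minimum, by 2.7 kcal/mol.

Next the climb comes out as a 19.9 kcal/mol barrier at ωB97M-V/def2-TZVP//B3LYP-D3(BJ)/def2-SVP in the gas phase, in enthalpy, above the reactant at its lowest located minimum. Alongside it, at B3LYP-D3(BJ)/def2-SVP in the gas phase, enthalpy in place of electronic energy lowers the barrier, counted from the reactant at its lowest located minimum, by 3.6 kcal/mol.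

The next count comes to a 22.6 kcal/mol barrier at ωB97M-V/def2-TZVP//B3LYP-D3(BJ)/def2-SVP in the gas phase, in free energy (harmonic, 1 atm), above the reactant at its lowest located minimum. Beside it, at B3LYP-D3(BJ)/def2-SVP in the gas phase, free energy (harmonic, 1 atm) in place of electronic energy moves the barrier, counted from the reactant at its lowest located minimum, by 0.9 kcal/mol: the two values count as about the same.

The treatment of low modes after Grimme gives each vibration an entropy between that of a harmonic oscillator and that of a free rotor, nearer the rotor the softer the vibration, while zero-point energy and enthalpy stay harmonic. With that treatment the step has a 22.1 kcal/mol barrier at ωB97M-V/def2-TZVP//B3LYP-D3(BJ)/def2-SVP in the gas phase, in free energy (low modes after Grimme, 1 atm), above the reactant at its lowest located minimum. Again for comparison, at B3LYP-D3(BJ)/def2-SVP in the gas phase, free energy (low modes after Grimme, 1 atm) in place of electronic energy lowers the barrier, counted from the reactant at its lowest located minimum, by 1.4 kcal/mol.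

Last on this line is the standard state. The harmonic count now comes to a 22.6 kcal/mol barrier at ωB97M-V/def2-TZVP//B3LYP-D3(BJ)/def2-SVP in the gas phase, in free energy (harmonic, 1 M), above the reactant at its lowest located minimum. The Grimme count comes to a 22.1 kcal/mol barrier at ωB97M-V/def2-TZVP//B3LYP-D3(BJ)/def2-SVP in the gas phase, in free energy (low modes after Grimme, 1 M), above the reactant at its lowest located minimum.

Then the zero of the count. The minimum at the reactant end of the path is a starting point of its own. From there the step has a 20.9 kcal/mol barrier at ωB97M-V/def2-TZVP//B3LYP-D3(BJ)/def2-SVP in the gas phase, in electronic energy, above the minimum at the reactant end of the path.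

Where does the step lead? The azine comes with a reaction energy of -32.8 kcal/mol at ωB97M-V/def2-TZVP//B3LYP-D3(BJ)/def2-SVP in the gas phase, in electronic energy, between the minima at the two ends of the path. It also comes with a reaction energy of -24.6 kcal/mol at B3LYP-D3(BJ)/def2-SVP in the gas phase, in electronic energy, between the minima at the two ends of the path.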